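`C[n:5]1nn[c:4]([CH3:1])[cH:8]1`

Student: If a paper quotes a barrier for this methyl shift, how much does that number depend on the level at which it was obtained?

Tutor: Begin with the ring of atoms in which the bonds change: at the saddle point C1, C4 and C8 form a ring of three reacting atoms. The starting structure is `C[n:5]1nn[c:4]([CH3:1])[cH:8]1`. Here C1 is the carbon of a methyl group, and it is attached to the ring carbon C4. The neighbour of C4 in the five-membered ring is C8, which carries a hydrogen and is also bonded to the methylated nitrogen N5. In the product `C[N:5]1[N-][N+]#[C:4][C@@H:8]1[CH3:1]` the methyl group stands on C8. So C4-C1 breaks and C8-C1 forms, both in the same step. As drawn, C4 is then left with two ring neighbours only and is joined by a triple bond to a nitrogen with a positive formal charge, while the next nitrogen carries a negative one. C8 now has four single bonds and has become a stereocentre.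

The saddle point and the minima on either side of it were optimised once, and the other levels were then applied to those structures as single points. Before any energy, the convention: the level is B3LYP-D3(BJ)/def2-SVP in the gas phase and the energies are given in electronic energy, unless something else is named; a barrier is counted from the minimum at the reactant end of the path.

Two things are open. How high is the climb at the level of the geometries, and what do the other levels give for it? And by how much does each of them move the number?

For the methyl shift from C4 to C8, the barrier in electronic energy above the minimum at the reactant end of the path in the gas phase, always with the saddle point and the minima on both sides as optimised at B3LYP-D3(BJ)/def2-SVP, comes to 102.4 kcal/mol at B3LYP-D3(BJ)/def2-SVP, 103.2 kcal/mol at B3LYP/def2-SVP, 98.4 kcal/mol at M06-2X/def2-TZVP and 97.2 kcal/mol at ωB97M-V/def2-TZVP.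

The reaction energies deserve a paragraph of their own. To begin, the calculation gives a reaction energy in electronic energy between the minima at the two ends of the path at B3LYP-D3(BJ)/def2-SVP in the gas phase that comes to 82.5 kcal/mol. The second level yields a reaction energy in electronic energy between the minima at the two ends of the path at B3LYP/def2-SVP//B3LYP-D3(BJ)/def2-SVP in the gas phase that comes to 83.4 kcal/mol. The next level yields a reaction energy in electronic energy between the minima at the two ends of the path at M06-2X/def2-TZVP//B3LYP-D3(BJ)/def2-SVP in the gas phase that comes to 81.7 kcal/mol. The fourth level yields a reaction energy in electronic energy between the minima at the two ends of the path at ωB97M-V/def2-TZVP//B3LYP-D3(BJ)/def2-SVP in the gas phase that comes to 79.1 kcal/mol.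

Now the shifts of the barrier, in the same order of levels. According to the calculation, in electronic energy in the gas phase, the change from B3LYP-D3(BJ)/def2-SVP to B3LYP/def2-SVP//B3LYP-D3(BJ)/def2-SVP moves the barrier, counted from the minimum at the reactant end of the path, by 0.8 kcal/mol, which counts as about the same. Going on, in electronic energy in the gas phase, the change from B3LYP-D3(BJ)/def2-SVP to M06-2X/def2-TZVP//B3LYP-D3(BJ)/def2-SVP lowers the barrier, counted from the minimum at the reactant end of the path, by 4.0 kcal/mol. Finally, in electronic energy in the gas phase, the change from B3LYP-D3(BJ)/def2-SVP to ωB97M-V/def2-TZVP//B3LYP-D3(BJ)/def2-SVP lowers the barrier, counted from the minimum at the reactant end of the path, by 5.2 kcal/mol.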